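Notes to self, starting with the groups at the reacting atoms in `CC(=O)[N-:4]/[N+:7](C)=[N:2]/C.C1CC1[CH:8]=[CH2:3]>>CC(=O)[N:4]1[N:7](C)[N:2](C)[C@@H:8](C2CC2)[CH2:3]1`: the left-hand molecule has an acetyl group on N4, a methyl group on N7 and a methyl group on N2, while the alkene carries a cyclopropyl group on C8 and ends in a methylene carbon, C3. The step drawn here, read from left to right, is a 1,3-dipolar cycloaddition of an azimine to an alkene. The azimine is drawn as a chain of three nitrogens, with the formal negative charge on N4, the formal positive charge on the middle atom N7, and a double bond from N7 to N2. C8 and C3 share the alkene double bond. Two bonds form: N2-C8 at the carbon with the cyclopropyl group, and N4-C3 at the methylene end. N2-N7 drops to a single bond, and C8-C3 drops to a single bond. The product is a five-membered ring of three nitrogens and two carbons with no formal charge, and C8 is drawn as a stereocentre. The saddle point is exo, with cyclopropyl as the reference group, and there the reacting atoms form a ring of five atoms. All barriers rest on electronic energies from B3LYP-D3(BJ)/def2-SVP; each barrier stands above the separated molecules; no structure was relaxed in a solvent model: each such model acts on the gas-phase geometries as they are. For this step a barrier of 5.1 kcal/mol in a conductor-like polarizable continuum model of acetonitrile stands beside one of 4.5 kcal/mol in the SMD (solvation model based on density) continuum model of acetonitrile, and the shift is -0.6 kcal/mol. In the class as counted, 224 steps, the shift of the barrier has -0.7 kcal/mol as its median and -1.2 kcal/mol to -0.3 kcal/mol as the span of eight in ten; this step, itself counted, lies within that span. For a further step that belongs to this class, its barrier in the conductor-like model of acetonitrile less 0.7 kcal/mol stands for the one in the SMD model of acetonitrile; the margin that goes with the estimate is 0.5 kcal/mol, the span's greatest distance from the median; that margin is on the change of model alone; at 0.5 kcal/mol the margin is over half of the median's 0.7 kcal/mol: the rule says which way the barrier shifts rather than how far. For the step at hand, 5.1 kcal/mol less 0.7 kcal/mol gives 4.4 kcal/mol, beside 4.5 kcal/mol computed in the SMD model of acetonitrile; the gap, 0.1 kcal/mol, lies inside the margin; the barrier in the conductor-like model of acetonitrile, left as it is, lies 0.6 kcal/mol from the value computed in the SMD model of acetonitrile. On the same geometries the more reliable ωB97M-V/def2-TZVP puts this step's gas-phase barrier 7.0 kcal/mol higher than B3LYP-D3(BJ)/def2-SVP does.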